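Let us read the two molecules before anything else. The diene is `Br[C:9]([CH:2]=[CH2:6])=[CH2:4]`. You see a bromine atom on C9, an inner carbon of the four-carbon chain, while C6 and C4 are the two methylene ends. C2 carries only a hydrogen atom. The other molecule is `O=C(C(F)(F)F)[CH:3]=[CH2:7]`. Its alkene carbon C3 is joined to a carbonyl group, and that carbonyl carbon bears a trifluoromethyl group. C7 is a plain methylene end.

What has to happen to reach `O=C(C(F)(F)F)[C@@H:3]1[CH2:6][CH:2]=[C:9](Br)[CH2:4][CH2:7]1`? Two bonds form: C6-C3 forms and C4-C7 forms. C2-C9 rises to a double bond. C6-C2 drops to a single bond, C9-C4 drops to a single bond, and C3-C7 drops to a single bond. The product is a six-membered carbon ring in which the bromine atom stays on C9 and the trifluoroacetyl group stays on C3.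

What does the saddle point look like? In the optimised structure the reacting atoms form a ring of six atoms, the approach is endo, and the diene is s-cis. The geometries of the saddle point and of the minima on both sides were found at B3LYP-D3(BJ)/def2-SVP; every other level you will hear about is a single point on those structures.

Now the open questions. How high is the barrier at the geometry's own level? What does each other level give for this same saddle point? How far, and which way, does each number stand from the first?

One convention before any energy: energies are given in electronic energy at B3LYP-D3(BJ)/def2-SVP in the gas phase, unless something else is named, and a barrier is counted from the separated molecules.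

For the climb itself the calculation gives a 5.0 kcal/mol barrier in electronic energy above the separated molecules at B3LYP-D3(BJ)/def2-SVP in the gas phase. Take the remaining levels one name after another. You then have a 14.4 kcal/mol barrier in electronic energy above the separated molecules at B3LYP/6-31G(d)//B3LYP-D3(BJ)/def2-SVP in the gas phase. With the next name comes a 4.5 kcal/mol barrier in electronic energy above the separated molecules at B3LYP-D3(BJ)/6-31G(d)//B3LYP-D3(BJ)/def2-SVP in the gas phase. The third single point yields an 8.2 kcal/mol barrier in electronic energy above the separated molecules at M06-2X/6-31G(d)//B3LYP-D3(BJ)/def2-SVP in the gas phase. The fourth has a 6.5 kcal/mol barrier in electronic energy above the separated molecules at PBE0-D3(BJ)/def2-TZVP//B3LYP-D3(BJ)/def2-SVP in the gas phase.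

And the other side of the step? At the geometry's own level the computed result is a reaction energy of -47.8 kcal/mol in electronic energy between the separate, relaxed molecules of the two sides at B3LYP-D3(BJ)/def2-SVP in the gas phase. The single points follow in the same sequence, beginning with a reaction energy of -41.0 kcal/mol in electronic energy between the separate, relaxed molecules of the two sides at B3LYP/6-31G(d)//B3LYP-D3(BJ)/def2-SVP in the gas phase. Next you find a reaction energy of -48.1 kcal/mol in electronic energy between the separate, relaxed molecules of the two sides at B3LYP-D3(BJ)/6-31G(d)//B3LYP-D3(BJ)/def2-SVP in the gas phase. Then there is a reaction energy of -53.3 kcal/mol in electronic energy between the separate, relaxed molecules of the two sides at M06-2X/6-31G(d)//B3LYP-D3(BJ)/def2-SVP in the gas phase. The list closes with a reaction energy of -51.9 kcal/mol in electronic energy between the separate, relaxed molecules of the two sides at PBE0-D3(BJ)/def2-TZVP//B3LYP-D3(BJ)/def2-SVP in the gas phase.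

Now the shifts of the barrier, in that same sequence. In electronic energy in the gas phase, the change from B3LYP-D3(BJ)/def2-SVP to B3LYP/6-31G(d)//B3LYP-D3(BJ)/def2-SVP raises the barrier, counted from the separated molecules, by 9.4 kcal/mol. In electronic energy in the gas phase, the change from B3LYP-D3(BJ)/def2-SVP to B3LYP-D3(BJ)/6-31G(d)//B3LYP-D3(BJ)/def2-SVP moves the barrier, counted from the separated molecules, by 0.5 kcal/mol, which counts as about the same. In electronic energy in the gas phase, the change from B3LYP-D3(BJ)/def2-SVP to M06-2X/6-31G(d)//B3LYP-D3(BJ)/def2-SVP raises the barrier, counted from the separated molecules, by 3.2 kcal/mol. In electronic energy in the gas phase, the change from B3LYP-D3(BJ)/def2-SVP to PBE0-D3(BJ)/def2-TZVP//B3LYP-D3(BJ)/def2-SVP raises the barrier, counted from the separated molecules, by 1.5 kcal/mol.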